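`C[C:4]1=[N:8][C:1](C)=[CH:5]CN1`

The bonds at stake are C4-C5, C1-C5, C1-N8 and C4-N8, in `C[C:4]1=[N:8][C:1](C)=[CH:5]CN1>>C[C:4]12NC[CH:5]1[C:1](C)=[N:8]2`. Sorted by what happens to the bonds, this step stands with steps that start from one molecule, from a public data set, recomputed alike, in which likewise a carbon-carbon bond forms, a carbon-nitrogen single bond becomes a double bond, a carbon-carbon double bond becomes a single bond and a carbon-nitrogen double bond becomes a single bond. The class takes in which changing bonds share an atom and leaves out all else in a structure; in size the members go up to 10 non-hydrogen atoms.

The starting material is a single six-membered ring of four carbons and two nitrogens, with two double bonds drawn in it. C4 carries a methyl group and stands between N8, to which it is double-bonded, and the second ring nitrogen, which bears a hydrogen. N8 is singly bonded to C1, which carries the other methyl group. C1 is double-bonded to C5, a ring carbon with one hydrogen. C5 is joined to the methylene group, and that group to the second nitrogen. C4 and C5 stand opposite each other in the ring as drawn. The new C4-C5 bond forms across the ring. C1-C5 drops to a single bond, C1-N8 rises to a double bond and C4-N8 drops to a single bond. The product is a bicycle of two four-membered rings that share C4-C5: one holds C4, N8, C1 and C5, the other C4, C5, the methylene carbon and the second nitrogen. C4 now bears its methyl group, both nitrogens and C5, and C5 is a saturated carbon at the ring fusion.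

On geometries from B3LYP-D3(BJ)/def2-SVP throughout: electronic energies in the gas phase, with barriers from the minimum at the reactant end of the path. This step's barrier reads 66.5 kcal/mol at M06-2X/def2-TZVP and 63.3 kcal/mol at ωB97M-V/def2-TZVP, a move by -3.2 kcal/mol. The class's own record, 289 steps computed alike: a median move of -2.1 kcal/mol, eight of ten from -2.8 kcal/mol to -1.5 kcal/mol: this step lies under the lower end of that span. Take the barrier at M06-2X/def2-TZVP of a next step computed alike and add the median of its class; the barrier at ωB97M-V/def2-TZVP should lie within 0.7 kcal/mol of that: in the class itself that held for eight of ten or more of the steps. If nothing is added, this step's barrier at M06-2X/def2-TZVP is 3.2 kcal/mol off the one at ωB97M-V/def2-TZVP; with the median added the sum reads 64.4 kcal/mol and misses by 1.1 kcal/mol: outside the allowance. The 289 steps counted include this step.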